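`C[O:1][N+:12]([O-:13])([OH:5])[CH:2](C)C>>C[O:1][N:12]=[O:13].C[CH:2](C)[OH:5]` is the first reaction. `N[CH2:6][N:11](O)[OH:3]>>[NH2+]=[CH:6][N:11](O)[O-:3].[H][H]` is the second reaction. Between the nitrogen compound that comes apart to methyl nitrite and isopropanol and the amino compound that gives off dihydrogen, which has the higher free-energy barrier, and how far apart do the two lie?

I start where I start with any drawing, at the atom that carries the charge. In the first reaction that atom is N12. It holds four groups: the methoxy oxygen O1, the hydroxyl oxygen O5, the oxide oxygen O13 and the isopropyl carbon C2. N12 carries the plus charge of the drawing and O13 carries the minus charge. The methyl group on O1 and the two methyl groups on C2 sit at the edges of the molecule and bear no labels.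

Now look across the arrow. Methyl nitrite holds O1, N12 and O13 in one chain, with the methyl group still on O1. Isopropanol holds C2 and O5, with the hydroxyl group now on carbon. Two bonds break and one forms to get there. C2-N12 breaks and O5-N12 breaks, and C2-O5 forms. In plain words, the hydroxyl group moves from nitrogen over to the isopropyl carbon, and that carbon leaves nitrogen for good. N12 has lost two of its four groups. N12-O13 rises to a double bond. O1 stays on N12 from start to end, and the lone hydrogen on C2 stays on C2. Both end molecules are drawn neutral. Three of the named atoms form a ring at the transition state, and a bond that changes lies outside that ring.

Turn to the second reaction. Its molecule has one carbon, C6, which bears an amino group and is tied to a nitrogen, N11. That nitrogen bears two hydroxyl groups. One of the hydroxyl oxygens is labelled O3, and its hydrogen is H3. C6 carries two hydrogens, and one of them is named H6. Nothing in this molecule is charged at the start.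

Here the changes sit at the hydrogens. C6-H6 breaks and O3-H3 breaks, and H3-H6 forms, which gives dihydrogen. The two hydrogens come from different atoms, one from carbon and one from oxygen, with N11 standing between those two atoms. The other product keeps the carbon, both nitrogens and both oxygens. In its drawing the amino nitrogen is joined to C6 by a double bond and carries the plus charge, and O3 carries the minus charge. The second hydroxyl group stays on N11, and C6 stays joined to N11.

Both drawings have a nitrogen that bears a hydroxyl group and is joined to a carbon. Both carry charges too, at opposite ends: the first reaction starts charged and ends neutral, and the second reaction starts neutral and ends charged. The first reaction has four carbons and the second reaction has one. In the first reaction a carbon-nitrogen bond is lost, and in the second reaction the carbon-nitrogen link survives to the end of the arrow.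

Put next to each other on the page, one or more of the bonds that form or break in the second reaction end at a hydrogen atom, in the first reaction none does; both start from one molecule and end as more than one; the two are paired because their electronic barriers lie within 5.0 kcal/mol, their heavy atoms within three, they share no molecule and are not of one class. The hydrogens of the first drawing sit on the methoxy carbon, on the isopropyl carbons and on O5, and the one on O5 travels with its oxygen. Those of the second drawing sit on the amino nitrogen, on C6 and on the two hydroxyl oxygens.

Each barrier is counted from the minimum at the reactant end of the path; all stand at ωB97M-V/def2-TZVP on geometries from B3LYP-D3(BJ)/def2-SVP in the gas phase. A frequency calculation at B3LYP-D3(BJ)/def2-SVP gives the zero-point and thermal terms; the temperature is 298.15 K. From electronic energy to free energy, the first reaction's barrier in kcal/mol reads 58.8 (electronic energy), 55.5 (zero-point energy added), 55.9 (enthalpy), 55.0 (free energy, harmonic, 1 atm), 55.1 (free energy, low modes after Grimme, 1 M). From electronic energy to free energy, the second reaction's barrier in kcal/mol reads 59.0 (electronic energy), 53.5 (zero-point energy added), 53.5 (enthalpy), 53.3 (free energy, harmonic, 1 atm), 53.3 (free energy, low modes after Grimme, 1 M). From 1 atm to 1 M neither free-energy barrier moves: in each reaction one species becomes one saddle point. The low modes' treatment after Grimme moves the first reaction's barrier by +0.1 and the second's by 0.0 kcal/mol in the last step, apart from the standard state.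

The two barriers, within 1.0 kcal/mol of each other in electronic energy, lie 1.8 kcal/mol apart in free energy (low modes after Grimme, 1 M), the first reaction's the higher. Step by step, the first reaction's barrier less the second's changes by +2.2 with zero-point energy, by +0.4 on the way to enthalpy, by -0.7 on the way to free energy and by +0.1 kcal/mol in the last step: together +2.0 kcal/mol, from -0.2 kcal/mol in electronic energy to +1.8 kcal/mol in free energy (low modes after Grimme, 1 M); a plus raises the first reaction's barrier against the second's. The largest of the four parts is that of zero-point energy; that step leads in 81 of every 100 pairs of this kind (a hydrogen at the changing bonds in one reaction alone; both from one molecule to more than one) chosen as this one is, computed alike, in which one step leads at all; zero-point energy and the step to free energy pull against each other. Zero-point energy shifts the second reaction's barrier by -5.5 and the first reaction's by -3.3 kcal/mol; the lower of the two steps is the second reaction's.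

C6-H6 sits on the carbon that stands between the amino group and N11. Counted off the drawings, the first reaction has eleven bonds to hydrogen at its start and the second six. The first reaction has eleven modes above 2,500 cm-1 in the reactant and eleven at the saddle point; the second has six and four; in both the first count equals the number of bonds to hydrogen atoms; in the second reaction two bonds to hydrogen break, C6-H6 and O3-H3, and two such modes are missing at the saddle point; in the first reaction none breaks and none is missing. The modes above 2,500 cm-1 move the first reaction's barrier by +0.2 and the second's by -9.1 kcal/mol: the second reaction's part is the lower; all other modes together move the first's by -3.5 and the second's by +3.6 kcal/mol. As in 82 of 100 pairs of this kind, the reaction with a hydrogen among the atoms whose bonds form or break has the lower zero-point step; this share is counted over all pairs of the kind, and asks only which zero-point step is the lower. The modes above 2,500 cm-1 are the stretches of the bonds to hydrogen; in the second reaction the two bonds to hydrogen that break have no such stretch at the saddle point, and these stretches' zero-point energy comes off the barrier; the modes above 2,500 cm-1 put 9.3 kcal/mol between the two zero-point steps, and all other modes together close 7.1 kcal/mol of that gap again.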